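Which number do I quote as the barrier of this step, when one saddle point seems to carry several?

Let us begin with the ring of six reacting atoms in `CO/[CH:9]=[CH:4]/[CH:7]=[O:2].CN(C)[CH:3]=[CH2:6]>>CO[C@H:9]1[CH:4]=[CH:7][O:2][C@@H:3](N(C)C)[CH2:6]1`: C9, C4, C7 and O2 belong to one molecule, C3 and C6 to the other. The new bond C9-C6 closes one side of the ring, and the new bond O2-C3 closes the other. C4-C7 rises to a double bond. C9-C4 drops to a single bond, C7-O2 drops to a single bond, and C6-C3 drops to a single bond. The step drawn here, read from left to right, is a hetero-Diels-Alder reaction of a heterodiene with an alkene.

Three things are open. How high is the saddle point? In which kind of energy is that height quoted? From which starting point is it counted? We need one convention to start from. Energies are given in electronic energy at ωB97M-V/def2-TZVP//B3LYP-D3(BJ)/def2-SVP in the gas phase and a barrier is counted from the separated molecules, unless something else is named. For this step the calculation finds a barrier that comes to 16.5 kcal/mol in electronic energy above the separated molecules at ωB97M-V/def2-TZVP//B3LYP-D3(BJ)/def2-SVP in the gas phase.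

Now take the kinds of energy in turn. The next one along carries a barrier that comes to 18.2 kcal/mol in electronic energy with zero-point energy above the separated molecules at ωB97M-V/def2-TZVP//B3LYP-D3(BJ)/def2-SVP in the gas phase. Then comes a barrier that comes to 17.5 kcal/mol in enthalpy above the separated molecules at ωB97M-V/def2-TZVP//B3LYP-D3(BJ)/def2-SVP in the gas phase.

The free energy of activation is the difference in Gibbs free energy between the transition state and the reactants, and it is the quantity that enters a rate constant. Here the step has a barrier that comes to 31.1 kcal/mol in free energy (harmonic, 1 atm) above the separated molecules at ωB97M-V/def2-TZVP//B3LYP-D3(BJ)/def2-SVP in the gas phase. A separate treatment of the low modes brings a barrier that comes to 31.7 kcal/mol in free energy (low modes after Grimme, 1 atm) above the separated molecules at ωB97M-V/def2-TZVP//B3LYP-D3(BJ)/def2-SVP in the gas phase. A change of standard state brings a barrier that comes to 29.2 kcal/mol in free energy (harmonic, 1 M) above the separated molecules at ωB97M-V/def2-TZVP//B3LYP-D3(BJ)/def2-SVP in the gas phase. With both changes in place, the step has a barrier that comes to 29.8 kcal/mol in free energy (low modes after Grimme, 1 M) above the separated molecules at ωB97M-V/def2-TZVP//B3LYP-D3(BJ)/def2-SVP in the gas phase.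

What about the starting point? So far the two molecules have stood apart. They also form a complex, and that minimum lies at the reactant end of the path. From there the saddle point stands at a barrier that comes to 20.9 kcal/mol in electronic energy above the complex of the two partners at ωB97M-V/def2-TZVP//B3LYP-D3(BJ)/def2-SVP in the gas phase. The same zero in another kind of energy yields a barrier that comes to 24.2 kcal/mol in free energy (harmonic, 1 atm) above the complex of the two partners at ωB97M-V/def2-TZVP//B3LYP-D3(BJ)/def2-SVP in the gas phase.

How far apart do the two zeros lie? Counted from the complex of the two partners the barrier in electronic energy at B3LYP-D3(BJ)/def2-SVP in the gas phase is 7.1 kcal/mol higher than counted from the separated molecules. One caution: in a basis of this size each partner borrows the other's basis functions once the two are close, which lowers the complex and the transition state by a few kcal/mol against the separated molecules (basis-set superposition).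

Where does the step lead? The step shows a reaction energy of -17.5 kcal/mol in electronic energy between the minima at the two ends of the path at ωB97M-V/def2-TZVP//B3LYP-D3(BJ)/def2-SVP in the gas phase. The path has a reaction energy of -12.3 kcal/mol in electronic energy between the minima at the two ends of the path at B3LYP-D3(BJ)/def2-SVP in the gas phase.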